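A: How much does the barrier of this step differ from one level of theory to another?

B: Start with the drawing, `CC[O:4][C@@:9]1(CCOC)[N:8]=[N:3]1>>CC[O:4][C:9]CCOC.[N:8]#[N:3]`. On the left, C9 carries two groups: an ethoxy group, bound through O4, and a methoxyethyl chain. C9 is also bonded to N8 and N3, which are joined to each other by a double bond, and these three atoms make a three-membered ring. On the right, C9 keeps O4 and the chain, and the two nitrogens have left as `[N:8]#[N:3]`. Two bonds break, C9-N8 and C9-N3. The N8-N3 bond, drawn double on the left, is drawn triple on the right.

The step drawn here, read from left to right, is a loss of dinitrogen from a diazirine to a carbene.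

The saddle point and the minima on both sides were optimised at B3LYP-D3(BJ)/def2-SVP, and each other level here is a single point on those structures. Two questions stand open. What does each change of level do to the barrier? And how high is the barrier at each level?

For what comes, unless something else is named, an energy here is an electronic energy at B3LYP-D3(BJ)/def2-SVP in the gas phase and a barrier is counted from the reactant at its lowest located minimum. Take the shifts now, going through the three other levels one basis set after another. In electronic energy in the gas phase, the change from B3LYP-D3(BJ)/def2-SVP to M06-2X/6-31G(d)//B3LYP-D3(BJ)/def2-SVP raises the barrier, counted from the reactant at its lowest located minimum, by 6.8 kcal/mol. With the next basis set in the row, in electronic energy in the gas phase, the change from B3LYP-D3(BJ)/def2-SVP to M06-2X/6-311+G(d,p)//B3LYP-D3(BJ)/def2-SVP raises the barrier, counted from the reactant at its lowest located minimum, by 5.9 kcal/mol. Third in the row, in electronic energy in the gas phase, the change from B3LYP-D3(BJ)/def2-SVP to M06-2X/def2-TZVP//B3LYP-D3(BJ)/def2-SVP raises the barrier, counted from the reactant at its lowest located minimum, by 5.2 kcal/mol.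

Now the barriers themselves, in the same order. For the ring opening to the carbene, the geometry's own level gives a barrier that comes to 28.7 kcal/mol in electronic energy above the reactant at its lowest located minimum at B3LYP-D3(BJ)/def2-SVP in the gas phase. The first of the other levels gives a barrier that comes to 35.5 kcal/mol in electronic energy above the reactant at its lowest located minimum at M06-2X/6-31G(d)//B3LYP-D3(BJ)/def2-SVP in the gas phase. Next in the row stands a barrier that comes to 34.6 kcal/mol in electronic energy above the reactant at its lowest located minimum at M06-2X/6-311+G(d,p)//B3LYP-D3(BJ)/def2-SVP in the gas phase. The row closes with a barrier that comes to 33.9 kcal/mol in electronic energy above the reactant at its lowest located minimum at M06-2X/def2-TZVP//B3LYP-D3(BJ)/def2-SVP in the gas phase.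

A: And the two ends of the step, the diazirine on one side and the carbene with dinitrogen on the other?

B: Keep the same order of levels. The calculation starts from a reaction energy of 4.7 kcal/mol in electronic energy between the separate, relaxed molecules of the two sides at B3LYP-D3(BJ)/def2-SVP in the gas phase. The first of the other levels has a reaction energy of 7.3 kcal/mol in electronic energy between the separate, relaxed molecules of the two sides at M06-2X/6-31G(d)//B3LYP-D3(BJ)/def2-SVP in the gas phase. The next one has a reaction energy of 2.4 kcal/mol in electronic energy between the separate, relaxed molecules of the two sides at M06-2X/6-311+G(d,p)//B3LYP-D3(BJ)/def2-SVP in the gas phase. The third has a reaction energy of 1.3 kcal/mol in electronic energy between the separate, relaxed molecules of the two sides at M06-2X/def2-TZVP//B3LYP-D3(BJ)/def2-SVP in the gas phase.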